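`Br[C:1]([CH:4]=[CH2:5])=[CH2:9].N#C[C:3]#[C:8]C#N>>N#C[C:3]1=[C:8](C#N)[CH2:9][C:1](Br)=[CH:4][CH2:5]1`

`C1CC1[C:1]([CH:4]=[CH2:5])=[CH2:9].N#C[C:3]#[C:8]C#N>>N#C[C:3]1=[C:8](C#N)[CH2:9][C:1](C2CC2)=[CH:4][CH2:5]1`

Taken from left to right as drawn, the one reaction is a Diels-Alder reaction with an alkyne as the dienophile and so is the other.

Both reactions use the same alkyne, with a cyano group on each of its two inner carbons, C3 and C8, and both build the same ring. The left-hand side of the bromo member holds that alkyne and a four-carbon diene, a chain running C9, C1, C4, C5, with a bromine atom on C1. The left-hand side of the cyclopropyl member holds the alkyne and the same chain, with a cyclopropyl ring joined to C1 through one of its ring carbons. The right-hand side of each member is one molecule with a six-membered carbon ring, running C3, C8, C9, C1, C4, C5. Two new bonds appear in both members: C5-C3 forms and C9-C8 forms. C3-C8 drops to a double bond, C5-C4 drops to a single bond, C1-C9 drops to a single bond, and C4-C1 rises to a double bond. The one group that changes is the bromine atom in the bromo member and the cyclopropyl ring in the cyclopropyl member. On each side it sits on C1, an atom whose own bonds change. C1 is next to C9, one end of a new bond, and two bonds from C5, an end of the other.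

Both reaction energies are defined alike: the difference between the separate, relaxed molecules of the two sides, with the left-hand side subtracted; reactants and products keep the structures optimised at B3LYP-D3(BJ)/def2-SVP, where their harmonic frequencies are computed as well; lower means more negative or less positive, and a lower member is named only where the two differ by more than 1.0 kcal/mol; the reaction energies compared come from the single level B3LYP-D3(BJ)/def2-SVP, for the gas phase; each free energy is that of ideal gases at 1 atm and 298.15 K; two molecules end as one in both reactions: translation and rotation are given up for vibration, a loss of entropy that the free energy counts and the electronic energy does not.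

In electronic energy the reaction energy of the bromo member is -67.3 kcal/mol and that of the cyclopropyl member -68.9 kcal/mol; the cyclopropyl member's reaction energy is the lower of the two, by 1.6 kcal/mol.

The reaction energies in free energy are -51.2 kcal/mol (the bromo member) and -53.3 kcal/mol (the cyclopropyl member): the cyclopropyl member is lower in reaction energy by 2.1 kcal/mol.

The difference, the cyclopropyl member's reaction energy less the bromo member's, is what a formal exchange would cost or give: the cyclopropyl member's reaction forwards together with the bromo member's backwards.

The bromo member's reaction energy shifts by +16.1 kcal/mol between electronic energy and free energy; the cyclopropyl member's shifts by +15.6 kcal/mol; the difference between the two changes by 0.5 kcal/mol, from -1.6 kcal/mol to -2.1 kcal/mol.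

For this class the count runs over 67 pairs, which draw on 89 reactions: 0.4 kcal/mol is the median size of a difference's change, 16.5 kcal/mol that of a reaction energy's shift; in eight pairs out of ten the change is 0.6 kcal/mol or less; 53 pairs can be ranked in electronic energy, and in free energy the ranking is unchanged in 51, reversed in none and lost, as too close, in 2; this pair is part of that count.

In the case of one more pair from this class, take the difference as it stands in electronic energy and use that value in free energy: eight pairs out of ten stay within 0.6 kcal/mol; the ranking is kept in 51 of 53 ranked pairs; single reaction energies are shifted at least twice as much, 16.5 kcal/mol against 0.4 kcal/mol in the median; the 0.6 kcal/mol reflects how the differences scatter, not how accurate the harmonic treatment is.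

This pair's own difference changes by 0.5 kcal/mol between the two settings, within the rule's 0.6 kcal/mol; the ranking is the same both times: the cyclopropyl member lies lower in electronic energy and in free energy.

How often such an estimate holds was counted on some computed cases of the class; for further cases it may hold less often.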